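The forecaster pictured a ring splitting in two: `COC(=O)[c:8]1[n:9][n:4][n:7](-c2ccc(Cl)cc2)[n:3]1>>COC(=O)[C:8]#[N+:3][N-:7]c1ccc(Cl)cc1.[N:9]#[N:4]`. As drawn, from left to right, this step is a loss of dinitrogen from a 2,5-disubstituted tetrazole to a nitrile imine.

What do the structures show? The five-membered ring holds C8 and the four nitrogens N3, N7, N4 and N9. The ester group sits on C8, and the chlorophenyl group sits on N7. Two ring bonds must break, C8-N9 and N7-N4, and N9 and N4 leave as dinitrogen. The other product as drawn has a triple bond between C8 and N3, a formal positive charge on N3 and a formal negative charge on N7.

How high should the barrier be? The forecaster reasoned that the ester group would conjugate with the forming triple bond and lower the energy of the dipole. It reasoned that the chlorophenyl group would spread the negative charge developing on N7. It expected both groups to pull the barrier down. The forecaster reasoned that the ring would still have to give up its stabilisation, and that the strong bond of dinitrogen would only partly repay that loss. It inferred its figure from the strong heating that it expected such rings to need.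

How far should the two bonds stretch? The forecaster expected N7-N4 to be stretched further than C8-N9 at the transition state. It reasoned that N7-N4 would gain the most from the birth of dinitrogen, and that the aryl group would already stabilise N7. It expected the forming triple bond to N3 to hold C8 back.

Where should the transition state lie on the path? The forecaster expected a reaction costing some energy, with the transition state displaced toward product but not dramatically. It concluded that the transition state would be central.

How high is the climb in the calculation? What follows is electronic energy at B3LYP-D3(BJ)/def2-TZVP on geometries from B3LYP-D3(BJ)/def2-SVP in the gas phase wherever nothing else is named, with each barrier counted from the minimum at the reactant end of the path. The ring has to pass a barrier in electronic energy above the minimum at the reactant end of the path at B3LYP-D3(BJ)/def2-TZVP//B3LYP-D3(BJ)/def2-SVP in the gas phase that comes to 32.0 kcal/mol. The blind forecast of 39.0 kcal/mol for the barrier in electronic energy above the minimum at the reactant end of the path at B3LYP-D3(BJ)/def2-TZVP//B3LYP-D3(BJ)/def2-SVP in the gas phase lies 7.0 kcal/mol over the calculated value. The step as a whole comes with an 8.3 kcal/mol reaction energy in electronic energy between the minima at the two ends of the path at B3LYP-D3(BJ)/def2-TZVP//B3LYP-D3(BJ)/def2-SVP in the gas phase.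

What happens to the two bonds that break? The ring starts with C8-N9 at 1.36 Å at the reactant end of the path and N7-N4 at 1.34 Å. The optimised structure has C8-N9 at 1.79 Å at the transition state. The forecast of 1.98 Å for C8-N9 is 0.19 Å longer than the calculated value. The same structure has N7-N4 at 2.38 Å. The forecast of 2.08 Å for N7-N4 is 0.30 Å shorter than the calculated value.

What does the bonding look like at that geometry? The charges are IAO charges and the bond orders are of Wiberg's kind, in the IAO basis, at B3LYP-D3(BJ)/def2-SVP. The calculation finds C8-N9 with a bond order of 0.49 at the transition state and N7-N4 with a bond order of 0.20. Two other bonds stand beside them, C8-N3 with a bond order of 1.79 and N4-N9 with a bond order of 2.65. For the charge on the departing pair, the computed values are -0.10 e on N4 at the reactant end of the path and 0.00 e on N4 at the transition state. Its partner carries -0.17 e on N9 at the reactant end of the path and 0.02 e on N9 at the transition state.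

What remains is the course of the path and the place of the saddle point on it. Along the path N7-N4 changes before C8-N9. The path runs in two stages through a single transition state, with no minimum between them. C8-N9 stands at 63% of its change in bond order at the transition state, and N7-N4 stands at 84% of its change in bond order. The two breaking bonds have made 74% of their change in bond order on average, with a synchronicity of 0.86 at the transition state. The blind forecast that the transition state would be central does not hold: the transition state is late.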